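Which bonds have to be made and broken in this step, `N[C:2](=NC(=O)[C:4](O)=[O:3])[NH2:5]>>N[C:2]1=NC(=O)[C:4](O)([NH2:5])[O:3]1`? What is called its class here: steps of two public data sets, computed anew, whose bonds form, break and change in order between the same elements and in the same pattern as this one's. C4-N5 and C2-O3 are the two bonds you have to make, and C2-N5 is the one you have to break. There is one more change to note: C4-O3, a double bond in the reactant, drops to a single bond.

What is the reactant? You are looking at an acylguanidine that also carries a carboxylic acid group. C2 is the carbon of the guanidine unit: it bears two amino groups, one of them N5, and a double bond to a third nitrogen. That nitrogen carries a carbonyl group, and the carbonyl carbon is joined directly to C4. C4 is the carbon of the carboxylic acid group, with O3 as its double-bonded oxygen and a hydroxyl group beside it. Walk along the chain from C2 to C4 and you pass two atoms: the third nitrogen and the carbonyl carbon.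

Which atoms take part? At the saddle point C2, N5, C4 and O3 form a ring of four atoms.

And what is new in the product? C2-O3 closes a ring of five atoms, made up of C2, O3, C4, the carbonyl carbon and the third nitrogen. C4 now bears N5 as an amino group, next to its hydroxyl group and O3. C2 bears O3 in place of N5, and it keeps its other amino group and its double bond to the ring nitrogen. No hydrogen changes its atom, and both structures are neutral as drawn.

The geometries come from B3LYP-D3(BJ)/def2-SVP; the barriers, electronic energies in the gas phase, count from the minimum at the reactant end of the path. 76.1 kcal/mol at B3LYP/def2-SVP, 75.3 kcal/mol at B3LYP-D3(BJ)/def2-SVP: this step's barrier moves by -0.8 kcal/mol between the two. That move has a median of -0.3 kcal/mol in its class (96 steps computed alike) and runs from -1.0 kcal/mol to +0.2 kcal/mol in eight of ten: this step lies inside that span. A small median move, -0.3 kcal/mol: what counts on a next step of this class computed alike is the allowance, 0.7 kcal/mol around the barrier at B3LYP/def2-SVP with the median added: it held in eight of ten or more of these steps. For this step the sum is 75.8 kcal/mol and the barrier at B3LYP-D3(BJ)/def2-SVP 75.3 kcal/mol: 0.5 kcal/mol apart, within the allowance; without the median added the miss is 0.8 kcal/mol; this step is one of the 96 steps counted. With the geometries unchanged, a better level, ωB97M-V/def2-TZVP, gives this step a barrier of 65.4 kcal/mol.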